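Handed `CC(=O)N(C)[C:9]1=[CH:6][CH2:8]S[CH2:4]1>>CC(=O)N(C)[c:9]1[cH:6][cH:8]s[cH:4]1.[H][H]`, the forecaster thought of the two saturated ring carbons that flank the sulfur and of the double bond that lies across from it. As drawn, from left to right, this step is a loss of dihydrogen from a five-membered ring (a 1,4-elimination across the ring). What can be read off the drawing? C9 carries the amide nitrogen and is double-bonded to C6. C8 bears H8, C4 bears H4, and the sulfur joins C8 to C4. H8-H4 forms, and H8-C8 and C4-H4 break.

What would such a step cost? The forecaster reasoned that two strong carbon-hydrogen bonds must be stretched before the new bond between the hydrogens pays anything back. It reasoned that the stabilisation of the thiophene ring would arrive only late. The forecaster argued that the polarizable sulfur should temper the barrier slightly. From these thoughts the forecaster inferred a figure for the barrier. And what would the saddle point look like? The forecaster pictured H8-C8 clearly stretched there, and it expected H8-H4 to stand already a little beyond the length in free dihydrogen. The forecaster judged that bond breaking and bond making would stand at matching stages, and it concluded that the transition state would be central.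

Each of these claims needs a number, and each number needs its terms: the level is ωB97M-V/def2-TZVP//B3LYP-D3(BJ)/def2-SVP in the gas phase, the energies are given in electronic energy and a barrier is counted from the minimum at the reactant end of the path, unless something else is named. Does the surrounding medium move the climb? At B3LYP-D3(BJ)/def2-SVP, in electronic energy, the SMD (solvation model based on density) continuum model of acetonitrile in place of the gas phase moves the barrier, counted from the reactant at its lowest located minimum, by 0.8 kcal/mol: the two values count as about the same. At B3LYP-D3(BJ)/def2-SVP, in electronic energy, the SMD (solvation model based on density) continuum model of toluene in place of the gas phase moves the barrier, counted from the reactant at its lowest located minimum, by 0.7 kcal/mol: the two values count as about the same. Now the height itself, and how much it depends on the method. Keeping the structures of the saddle point and of the minima on both sides as B3LYP-D3(BJ)/def2-SVP gave them, the barrier in electronic energy above the minimum at the reactant end of the path in the gas phase is 58.3 kcal/mol at B3LYP-D3(BJ)/def2-SVP, 65.0 kcal/mol at B3LYP/6-31G(d), 64.0 kcal/mol at M06-2X/6-311+G(d,p), 58.1 kcal/mol at PBE0-D3(BJ)/def2-SVP and 61.8 kcal/mol at ωB97M-V/def2-TZVP. The blind forecast of 42.0 kcal/mol for the barrier in electronic energy above the minimum at the reactant end of the path at ωB97M-V/def2-TZVP//B3LYP-D3(BJ)/def2-SVP in the gas phase came out 19.8 kcal/mol too low. And what separates the two ends of the step? The calculation places there a reaction energy of 14.2 kcal/mol in electronic energy between the minima at the two ends of the path at ωB97M-V/def2-TZVP//B3LYP-D3(BJ)/def2-SVP in the gas phase.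

Next comes the geometry, beginning from the bonds that must give way. The optimised reactant has H8-C8 at 1.10 Å at the reactant end of the path and C4-H4 at 1.10 Å. How close have the two hydrogens come at the saddle point? The structure there has H8-H4 at 1.03 Å at the transition state. The forecast of 1.04 Å for H8-H4 came out 0.01 Å too long, which counts as a hit. The new bond ends with H8-H4 at 0.76 Å at the product end of the path. What of the bond that H8 is leaving? The saddle point has H8-C8 at 1.54 Å at the transition state. The forecast of 1.40 Å for H8-C8 came out 0.14 Å too short. And the bond on the other side of the sulfur? H8-C8 at the transition state, 1.54 Å, and C4-H4, 1.54 Å, are about the same.

Lengths alone leave open how far each bond has travelled, and bond orders are needed for that; here the charges are IAO charges and the bond orders are of Wiberg's kind, in the IAO basis, at B3LYP-D3(BJ)/def2-SVP. The saddle point carries H8-H4 with a bond order of 0.45 at the transition state, H8-C8 with a bond order of 0.44 and C4-H4 with a bond order of 0.45. Around the ring stand C8-C6 with a bond order of 1.29, C9-C4 with a bond order of 1.23 and C6-C9 with a bond order of 1.53. What happens to the charge on the departing hydrogens? The reactant has H8 with a charge of 0.14 e at the reactant end of the path and H4 with a charge of 0.14 e. The saddle point has H8 with a charge of 0.00 e at the transition state and H4 with a charge of 0.01 e.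

One question remains: where on the path does the saddle point stand? The path runs in one stage. Along the path H8-C8 and C4-H4 change together. H8-C8 and C4-H4 are about equally far along at the transition state. On average the three forming and breaking bonds stand at 50% of their change in bond order at the transition state, with a synchronicity of 0.95 at the transition state. The blind forecast that the transition state would be central holds: the saddle point is central.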